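Start with what nobody can dispute, the drawing: `Fc1ccccc1[C:9]#[N+:2][S-:3].[CH:4]#[CH:6]>>Fc1ccccc1-[c:9]1[n:2][s:3][cH:6][cH:4]1`. C9 carries a fluorophenyl ring, with the fluorine on the ring carbon next to the point of attachment. N2 stands between C9 and S3, and it bears the formal positive charge while S3 bears the formal negative one. C4 and C6 each carry one hydrogen and nothing else. Two bonds must form, C9-C4 and S3-C6. The product holds a five-membered ring. The step drawn here, read from left to right, is a 1,3-dipolar cycloaddition of a nitrile sulfide to an alkyne.

How high should the barrier be? The forecaster reasoned that the unactivated acetylene would leave the matter to the intrinsic reactivity of the dipole. The forecaster judged the dipole to be high in energy and weakly bound, with a small frontier orbital gap to acetylene. It thought the ortho fluorine too remote to change the barrier appreciably. And how much energy should come out at the end? The forecaster reasoned that an unstable dipole and an acetylene pi bond would be traded for two strong sigma bonds and a stable ring. It argued that the nitrile sulfide should sit higher in energy than its oxygen analogue, so the drop should be deeper.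

Any figure needs its terms fixed: barriers are counted from the separated molecules; unless something else is named they are given in electronic energy, in the gas phase, at ωB97M-V/def2-TZVP//B3LYP-D3(BJ)/def2-SVP. In the calculation the step meets a 10.1 kcal/mol barrier in electronic energy above the separated molecules at ωB97M-V/def2-TZVP//B3LYP-D3(BJ)/def2-SVP in the gas phase. The blind forecast of 12.0 kcal/mol for the barrier in electronic energy above the separated molecules at ωB97M-V/def2-TZVP//B3LYP-D3(BJ)/def2-SVP in the gas phase came out 1.9 kcal/mol too high, which counts as a hit.

What does that bare figure leave out? Zero-point energy is the vibrational energy that a molecule keeps even in its lowest state. With that term the step carries a 10.8 kcal/mol barrier in electronic energy with zero-point energy above the separated molecules at ωB97M-V/def2-TZVP//B3LYP-D3(BJ)/def2-SVP in the gas phase. Does the thermal correction matter? Enthalpy gives a 10.1 kcal/mol barrier in enthalpy above the separated molecules at ωB97M-V/def2-TZVP//B3LYP-D3(BJ)/def2-SVP in the gas phase. Free energy is the next kind to ask about, and it brings a 20.6 kcal/mol barrier in free energy (harmonic, 1 atm) above the separated molecules at ωB97M-V/def2-TZVP//B3LYP-D3(BJ)/def2-SVP in the gas phase. How much hangs on the low modes? Their other treatment gives a 20.9 kcal/mol barrier in free energy (low modes after Grimme, 1 atm) above the separated molecules at ωB97M-V/def2-TZVP//B3LYP-D3(BJ)/def2-SVP in the gas phase. And the standard state? The change of state brings an 18.7 kcal/mol barrier in free energy (harmonic, 1 M) above the separated molecules at ωB97M-V/def2-TZVP//B3LYP-D3(BJ)/def2-SVP in the gas phase. Both changes at once give a 19.0 kcal/mol barrier in free energy (low modes after Grimme, 1 M) above the separated molecules at ωB97M-V/def2-TZVP//B3LYP-D3(BJ)/def2-SVP in the gas phase.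

How much depends on the method, with the structures left as they are? The barrier in electronic energy above the separated molecules in the gas phase, always with the saddle point and the minima on both sides as optimised at B3LYP-D3(BJ)/def2-SVP, comes to 6.7 kcal/mol at B3LYP-D3(BJ)/def2-SVP, 6.3 kcal/mol at B3LYP-D3(BJ)/6-31G(d), 11.6 kcal/mol at M06-2X/def2-TZVP, 7.1 kcal/mol at PBE0-D3(BJ)/def2-TZVP and 10.1 kcal/mol at ωB97M-V/def2-TZVP. What does each change amount to? Set against B3LYP-D3(BJ)/def2-SVP, B3LYP-D3(BJ)/6-31G(d)//B3LYP-D3(BJ)/def2-SVP moves the barrier, counted from the separated molecules, by 0.3 kcal/mol, which counts as about the same, both in electronic energy in the gas phase. Next to that, set against B3LYP-D3(BJ)/def2-SVP, PBE0-D3(BJ)/def2-TZVP//B3LYP-D3(BJ)/def2-SVP moves the barrier, counted from the separated molecules, by 0.5 kcal/mol, which counts as about the same, both in electronic energy in the gas phase. The third comparison: set against B3LYP-D3(BJ)/def2-SVP, M06-2X/def2-TZVP//B3LYP-D3(BJ)/def2-SVP raises the barrier, counted from the separated molecules, by 5.0 kcal/mol, both in electronic energy in the gas phase.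

Where does the step lead? The path ends with a reaction energy of -82.0 kcal/mol in electronic energy between the minima at the two ends of the path at ωB97M-V/def2-TZVP//B3LYP-D3(BJ)/def2-SVP in the gas phase. The geometry's own method shows a reaction energy of -73.7 kcal/mol in electronic energy between the minima at the two ends of the path at B3LYP-D3(BJ)/def2-SVP in the gas phase. The step also has a reaction energy of -89.4 kcal/mol in electronic energy between the separate, relaxed molecules of the two sides at ωB97M-V/def2-TZVP//B3LYP-D3(BJ)/def2-SVP in the gas phase. The blind forecast of -70.0 kcal/mol for the reaction energy in electronic energy between the separate, relaxed molecules of the two sides at ωB97M-V/def2-TZVP//B3LYP-D3(BJ)/def2-SVP in the gas phase came out 19.4 kcal/mol too high.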